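Look at `c1coc([C:5]2=[CH:3]CCC[C@@H:9]2[N:2]=[N+:4]=[N-:8])c1>>c1coc([C:5]2=[CH:9]CCC[C@H:3]2[N:8]=[N+:4]=[N-:2])c1`: the bond to make is N8-C3 and the bond to break is N2-C9. The six-membered carbon ring carries the furan ring on C5 and the azide group on C9, and the ring double bond runs between C5 and C3. The azide chain lets go of C9 at N2 and reaches C3 with its other end, N8. N4 stays in the middle of the chain, bonded to both N2 and N8. In the ring, C9-C5 rises to a double bond and C5-C3 drops to a single bond. The formal minus charge sits on N8 on the left of the arrow and on N2 on the right, with the formal plus charge on N4 on both sides. As drawn, from left to right, this step is a [3,3]-sigmatropic shift of an allylic azide (Winstein rearrangement). The two sides of this step are mirror images of one molecule, which a drawing without stereo marks does not show: the step is degenerate.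

A chemist who picks a barrier out of a paper gets it at some level, and here one saddle point can be read at several. The saddle point and the minima on both sides were optimised at B3LYP-D3(BJ)/def2-SVP in the gas phase, and each of the other levels is a single-point energy on those same geometries. Which way does each swap of level shift the barrier, and by how much? How high is the barrier at each level? What is the reaction energy at each level? One word on the bookkeeping: energies are given in electronic energy at B3LYP-D3(BJ)/def2-SVP in the gas phase, unless something else is named, and a barrier is counted from the reactant at its lowest located minimum.

Take the swaps one at a time, one functional after another and, inside a functional, one basis set after another. Keeping the basis set of the optimisation, in electronic energy in the gas phase, the change from B3LYP-D3(BJ)/def2-SVP to B3LYP/def2-SVP//B3LYP-D3(BJ)/def2-SVP raises the barrier, counted from the reactant at its lowest located minimum, by 2.9 kcal/mol. With a different functional and a different basis set, in electronic energy in the gas phase, the change from B3LYP-D3(BJ)/def2-SVP to M06-2X/6-31G(d)//B3LYP-D3(BJ)/def2-SVP raises the barrier, counted from the reactant at its lowest located minimum, by 2.6 kcal/mol. Another functional, back on the basis set of the optimisation, gives this account: in electronic energy in the gas phase, the change from B3LYP-D3(BJ)/def2-SVP to ωB97X-D/def2-SVP//B3LYP-D3(BJ)/def2-SVP raises the barrier, counted from the reactant at its lowest located minimum, by 6.1 kcal/mol. Staying with that name on a new basis set, in electronic energy in the gas phase, the change from B3LYP-D3(BJ)/def2-SVP to ωB97X-D/def2-TZVP//B3LYP-D3(BJ)/def2-SVP raises the barrier, counted from the reactant at its lowest located minimum, by 4.3 kcal/mol. And on yet another basis set, in electronic energy in the gas phase, the change from B3LYP-D3(BJ)/def2-SVP to ωB97X-D/6-311+G(d,p)//B3LYP-D3(BJ)/def2-SVP raises the barrier, counted from the reactant at its lowest located minimum, by 3.6 kcal/mol.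

Now the barriers themselves, in the same order, starting from the level of the optimisation. The starting figure is a barrier of 24.5 kcal/mol in electronic energy above the reactant at its lowest located minimum at B3LYP-D3(BJ)/def2-SVP in the gas phase. Beside it stands a barrier of 27.4 kcal/mol in electronic energy above the reactant at its lowest located minimum at B3LYP/def2-SVP//B3LYP-D3(BJ)/def2-SVP in the gas phase. Next comes a barrier of 27.1 kcal/mol in electronic energy above the reactant at its lowest located minimum at M06-2X/6-31G(d)//B3LYP-D3(BJ)/def2-SVP in the gas phase. The same saddle point then carries a barrier of 30.6 kcal/mol in electronic energy above the reactant at its lowest located minimum at ωB97X-D/def2-SVP//B3LYP-D3(BJ)/def2-SVP in the gas phase. After that stands a barrier of 28.8 kcal/mol in electronic energy above the reactant at its lowest located minimum at ωB97X-D/def2-TZVP//B3LYP-D3(BJ)/def2-SVP in the gas phase. The row closes with a barrier of 28.1 kcal/mol in electronic energy above the reactant at its lowest located minimum at ωB97X-D/6-311+G(d,p)//B3LYP-D3(BJ)/def2-SVP in the gas phase.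

The two ends of the arrow get the same treatment, level by level. The calculation has a reaction energy in electronic energy between the separate, relaxed molecules of the two sides at B3LYP-D3(BJ)/def2-SVP in the gas phase that comes to -1.2 kcal/mol. Beside it stands a reaction energy in electronic energy between the separate, relaxed molecules of the two sides at B3LYP/def2-SVP//B3LYP-D3(BJ)/def2-SVP in the gas phase that comes to -0.6 kcal/mol. Then comes a reaction energy in electronic energy between the separate, relaxed molecules of the two sides at M06-2X/6-31G(d)//B3LYP-D3(BJ)/def2-SVP in the gas phase that comes to -1.3 kcal/mol. The list goes on with a reaction energy in electronic energy between the separate, relaxed molecules of the two sides at ωB97X-D/def2-SVP//B3LYP-D3(BJ)/def2-SVP in the gas phase that comes to -1.4 kcal/mol. After that stands a reaction energy in electronic energy between the separate, relaxed molecules of the two sides at ωB97X-D/def2-TZVP//B3LYP-D3(BJ)/def2-SVP in the gas phase that comes to -1.3 kcal/mol. The row closes with a reaction energy in electronic energy between the separate, relaxed molecules of the two sides at ωB97X-D/6-311+G(d,p)//B3LYP-D3(BJ)/def2-SVP in the gas phase that comes to -1.5 kcal/mol.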